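Look at the starting structure with me, `C[C@@H]1[C@H:1]([C:4]#[CH:5])[C@@H:8]1C`. You see a three-membered ring. C1 carries one hydrogen, H1, and the ethynyl group, whose carbons are C4 and C5. C8 is a ring neighbour of C1 and carries a methyl group. The third ring carbon carries a methyl group as well.

Which bonds change? Here the road forks, and the two branches share one ring bond. On path 2, written `C[C@@H]1[C@H:1]([C:4]#[CH:5])[C@@H:8]1C>>C[C@H]([C-:1]=[C:4]=[CH+:5])[CH2:8]C`, C8-C1 breaks, C1-H1 breaks and C8-H1 forms. The hydrogen hops from one ring carbon to its neighbour, and the reacting atoms make a ring of three. The product as drawn, `[CH+:5]=[C:4]=[C-:1][C@@H](C)[CH2:8]C`, has a formal negative charge on C1 and a formal positive charge on C5. On path 1 the labels are `C[C@@H]1[C@H:1]([C:4]#[CH:5])[C@@H:8]1[CH3:9]>>C[C@H]([CH:1]=[C:4]=[CH2:5])[CH:8]=[CH2:9]`. The methyl carbon on C8 is now called C9, and H9 is one of its hydrogens. C8-C1 breaks, C9-H9 breaks and C5-H9 forms. C8-C9 and C1-C4 rise to double bonds, C4-C5 drops from a triple to a double bond, and the reacting atoms make a ring of six. The product, `C=C=C[C@@H](C)C=C`, is drawn with no formal charges.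

What would you guess from the drawings alone? The forecaster reasoned that the six-centre shift reorganizes the ring bond, the alkyne and the methyl hydrogen in one cyclic move toward a closed-shell product. It thought that the opening of the ring would pay part of the cost. For the other branch, the forecaster argued that a charge-separated product with no heteroatom should sit very high. It reasoned that the transition state would have to carry much of that charge separation. It therefore expected path 1 to have the lower barrier, by a wide gap.

Now to the saddle points, geometry to begin with. For path 2 the calculation gives 1.22 Å for C8-H1 and 1.46 Å for C1-H1 and 1.91 Å for C8-C1 at the transition state of path 2. A word on measures: charges are IAO charges and bond orders are Wiberg bond orders in the IAO basis, at B3LYP-D3(BJ)/def2-SVP. By these measures, at the transition state of path 2, C8-H1 and C8-C1 are about equally far along, and the transition state of path 2 is late. For path 1 the calculation gives 1.43 Å for C5-H9 and 1.37 Å for C9-H9 and 1.99 Å for C8-C1 at the transition state of path 1. There, at the transition state of path 1, C9-H9 and C5-H9 are about equally far along, and the transition state of path 1 is central.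

How high are the climbs? A convention before any energy: unless something else is named, an energy here is an electronic energy at ωB97M-V/def2-TZVP on geometries from B3LYP-D3(BJ)/def2-SVP in the gas phase, and a barrier is counted from the minimum at the reactant end of the path. On the question of which branch: the blind forecast that path 1 would have the lower barrier holds: the barrier in electronic energy above the minimum at the reactant end of the path at ωB97M-V/def2-TZVP//B3LYP-D3(BJ)/def2-SVP in the gas phase on path 1, 42.2 kcal/mol, is lower than that on path 2, 66.4 kcal/mol. According to the calculation, the barrier in electronic energy above the minimum at the reactant end of the path at ωB97M-V/def2-TZVP//B3LYP-D3(BJ)/def2-SVP in the gas phase of path 2 lies 24.2 kcal/mol above that of path 1. On the size of that difference: the blind forecast of 35.0 kcal/mol for the gap by which path 1 would lie below the other, both barriers taken in electronic energy above the minimum at the reactant end of the path at ωB97M-V/def2-TZVP//B3LYP-D3(BJ)/def2-SVP in the gas phase, came out 10.8 kcal/mol too large. The calculation's verdict is that path 1 is favoured over path 2, of the paths computed.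

Where does each branch end? By the calculation, the reaction energy in electronic energy between the minima at the two ends of the path at ωB97M-V/def2-TZVP//B3LYP-D3(BJ)/def2-SVP in the gas phase on path 2, 57.5 kcal/mol, is higher than that on path 1, -3.2 kcal/mol.

Now go back to the ring bond that both branches share. The calculation finds that C8-C1 at the transition state of path 2, 1.91 Å, is shorter than that bond at the transition state of path 1, 1.99 Å. Does that distance go along with the barrier in this pair? In this pair the lower barrier in electronic energy above the minimum at the reactant end of the path at ωB97M-V/def2-TZVP//B3LYP-D3(BJ)/def2-SVP in the gas phase goes with the longer C8-C1 distance at the transition state.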